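For the step `C/[CH:8]=[CH:10]\Cl.Fc1cc(F)cc([C:9](=[O:6])[O:4][OH:7])c1>>C[C@@H:8]1[C@H:10](Cl)[O:7]1.Fc1cc(F)cc([C:9]([OH:6])=[O:4])c1`, how high is the barrier of this one saddle point at each level of theory applied to it, and what reaction energy comes with each level?

Three bonds have to form, C8-O7, C10-O7 and H7-O6, and two have to break, O7-H7 and O7-O4. O7 is the terminal oxygen of the peroxy group, bonded to H7 and to O4. It leaves that group and ends up on both alkene carbons, C8 with its methyl group and C10 with its chlorine, so a three-membered ring of C8, C10 and O7 closes. C8-C10 drops to a single bond. H7 passes to O6, the carbonyl oxygen of the starting acid. C9-O6 drops to a single bond and O4-C9 rises to a double bond. The difluorophenyl ring stays as drawn on both sides.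

The step drawn here, read from left to right, is an epoxidation of an alkene by a peracid (the Prilezhaev reaction).

The saddle point and the minima on both sides were optimised at B3LYP-D3(BJ)/def2-SVP, and that set of structures stays in place for everything below: each other level is a single point on those geometries. How high is the saddle point at the geometry's own level? What does each single point then give for it, and for the step as a whole?

The level is B3LYP-D3(BJ)/def2-SVP in the gas phase and the energies are given in electronic energy, unless something else is named; a barrier is counted from the separated molecules. For the geometry's own level the calculation arrives at a 12.2 kcal/mol barrier at B3LYP-D3(BJ)/def2-SVP in the gas phase, in electronic energy, above the separated molecules. The step as a whole comes with a reaction energy of -50.3 kcal/mol at B3LYP-D3(BJ)/def2-SVP in the gas phase, in electronic energy, between the separate, relaxed molecules of the two sides.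

The first single point shares its basis set with the geometry's own level. It returns a 16.6 kcal/mol barrier at B3LYP/def2-SVP//B3LYP-D3(BJ)/def2-SVP in the gas phase, in electronic energy, above the separated molecules, and the step as a whole comes with a reaction energy of -50.4 kcal/mol at B3LYP/def2-SVP//B3LYP-D3(BJ)/def2-SVP in the gas phase, in electronic energy, between the separate, relaxed molecules of the two sides. Going from B3LYP-D3(BJ)/def2-SVP to B3LYP/def2-SVP//B3LYP-D3(BJ)/def2-SVP, in electronic energy in the gas phase, raises the barrier, counted from the separated molecules, by 4.4 kcal/mol.

Now a level that differs in both functional and basis set. That single point comes to a 17.5 kcal/mol barrier at PBE0-D3(BJ)/def2-TZVP//B3LYP-D3(BJ)/def2-SVP in the gas phase, in electronic energy, above the separated molecules, paired with a reaction energy of -52.6 kcal/mol at PBE0-D3(BJ)/def2-TZVP//B3LYP-D3(BJ)/def2-SVP in the gas phase, in electronic energy, between the separate, relaxed molecules of the two sides. Going from B3LYP-D3(BJ)/def2-SVP to PBE0-D3(BJ)/def2-TZVP//B3LYP-D3(BJ)/def2-SVP, in electronic energy in the gas phase, raises the barrier, counted from the separated molecules, by 5.3 kcal/mol.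

A third functional comes next, with a basis set of its own. Its single point stands at a 21.3 kcal/mol barrier at ωB97X-D/6-311+G(d,p)//B3LYP-D3(BJ)/def2-SVP in the gas phase, in electronic energy, above the separated molecules, along with a reaction energy of -54.7 kcal/mol at ωB97X-D/6-311+G(d,p)//B3LYP-D3(BJ)/def2-SVP in the gas phase, in electronic energy, between the separate, relaxed molecules of the two sides. Going from B3LYP-D3(BJ)/def2-SVP to ωB97X-D/6-311+G(d,p)//B3LYP-D3(BJ)/def2-SVP, in electronic energy in the gas phase, raises the barrier, counted from the separated molecules, by 9.1 kcal/mol.

The last two single points share one functional and differ in basis set. The first of them keeps the basis set just used and delivers a 25.8 kcal/mol barrier at M06-2X/6-311+G(d,p)//B3LYP-D3(BJ)/def2-SVP in the gas phase, in electronic energy, above the separated molecules, with a reaction energy of -56.9 kcal/mol at M06-2X/6-311+G(d,p)//B3LYP-D3(BJ)/def2-SVP in the gas phase, in electronic energy, between the separate, relaxed molecules of the two sides. Going from B3LYP-D3(BJ)/def2-SVP to M06-2X/6-311+G(d,p)//B3LYP-D3(BJ)/def2-SVP, in electronic energy in the gas phase, raises the barrier, counted from the separated molecules, by 13.6 kcal/mol.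

The second of them takes up the basis set of the second single point again. There the calculation arrives at a 28.0 kcal/mol barrier at M06-2X/def2-TZVP//B3LYP-D3(BJ)/def2-SVP in the gas phase, in electronic energy, above the separated molecules, with a reaction energy of -54.8 kcal/mol at M06-2X/def2-TZVP//B3LYP-D3(BJ)/def2-SVP in the gas phase, in electronic energy, between the separate, relaxed molecules of the two sides. Going from B3LYP-D3(BJ)/def2-SVP to M06-2X/def2-TZVP//B3LYP-D3(BJ)/def2-SVP, in electronic energy in the gas phase, raises the barrier, counted from the separated molecules, by 15.8 kcal/mol. Outside that comparison, ωB97M-V/def2-TZVP, which benchmarks usually find more accurate, gives this step a barrier of 24.0 kcal/mol on the same geometries. ωB97M-V/def2-TZVP also gives this step a reaction energy of -52.1 kcal/mol, though there it is not clearly the better level.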